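`FC(F)(F)[C:2]([CH:5]=[C:4]=[O:1])=[O:6].FC(F)(F)[C:9]#[CH:3]>>FC(F)(F)[c:2]1[cH:5][c:4](=[O:1])[cH:3][c:9](C(F)(F)F)[o:6]1`

`C[C:2](=[O:6])[CH:5]=[C:4]=[O:1].FC(F)(F)[C:9]#[CH:3]>>C[c:2]1[o:6][c:9](C(F)(F)F)[cH:3][c:4](=[O:1])[cH:5]1`

The pair shown is made of two reactions of a single class: each time, from left to right as drawn, a [4+2] cycloaddition of an alpha-oxoketene with an alkyne to a 4H-pyran-4-one.

The trifluoromethyl member and the methyl member start from the same alkyne: C3 carries a hydrogen, C9 carries a trifluoromethyl group, and a triple bond joins the two. The other molecule on the left-hand side is a ketene with a ketone next to it. In that molecule, O1 and C5 stand on the ketene carbon C4, C5 is joined to C2, and C2 carries the ketone oxygen O6. The right-hand side is a single molecule with one six-membered ring. Read round that ring, the atoms run O6, C2, C5, C4, C3, C9, and O1 stands on C4 as the ring ketone oxygen.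

In both members, O6-C9 forms and C4-C3 forms. No bond is lost outright. O6-C2 drops to a single bond, C5-C4 drops to a single bond, C9-C3 drops to a double bond, and C2-C5 rises to a double bond.

The one group that is changed stands on C2: a trifluoromethyl group in the trifluoromethyl member, a methyl group in the methyl member. On the left-hand side it sits on the ketone carbon, and on the right-hand side on the ring carbon beside O6. On both sides, then, it sits directly on an atom whose bonds change. Seen from C2, O6 is a direct neighbour, and C4 lies further off, beyond C5.

Both reaction energies are defined alike: the difference between the separate, relaxed molecules of the two sides, with the left-hand side subtracted; the reaction energies compared are electronic ones, for the gas phase; structures are not part of the comparison: reactants and products are those optimised at B3LYP-D3(BJ)/def2-SVP for both levels; lower means further towards the negative; at 1.0 kcal/mol or less apart, two reaction energies are too close to call.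

For the reaction energy at B3LYP-D3(BJ)/def2-SVP the calculation returns -64.4 kcal/mol for the trifluoromethyl member and -66.6 kcal/mol for the methyl member: a difference of 2.2 kcal/mol, and the methyl member lies lower.

At B3LYP-D3(BJ)/def2-TZVP, -55.9 kcal/mol is computed as the reaction energy of the trifluoromethyl member, -58.4 kcal/mol as that of the methyl member, so that the methyl member lies 2.5 kcal/mol lower.

Subtracting the trifluoromethyl member's reaction energy from the methyl member's gives the energy of a formal exchange: the methyl member's reaction forwards, the trifluoromethyl member's backwards.

Between B3LYP-D3(BJ)/def2-SVP and B3LYP-D3(BJ)/def2-TZVP the shifts in reaction energy are +8.5 kcal/mol for the trifluoromethyl member, +8.2 kcal/mol for the methyl member; the difference was -2.2 kcal/mol and becomes -2.5 kcal/mol: a change of 0.3 kcal/mol.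

For this class the count runs over 335 pairs, which draw on 231 reactions: signs aside, the median is 7.8 kcal/mol for a reaction energy's shift and 0.3 kcal/mol for a difference's change, and 0.7 kcal/mol bounds the change in eight pairs out of ten; of 218 pairs with a lower member at B3LYP-D3(BJ)/def2-SVP, that member is still the lower at B3LYP-D3(BJ)/def2-TZVP in 211, the other one in none, and the call is too close in 7; this pair was itself counted for the class.

In the case of one more pair from this class, the difference at B3LYP-D3(BJ)/def2-SVP serves as the estimate at B3LYP-D3(BJ)/def2-TZVP, to within 0.7 kcal/mol eight times out of ten; the lower member stays the lower in 211 of 218 pairs that can be ranked; single reaction energies are shifted at least twice as much, 7.8 kcal/mol against 0.3 kcal/mol in the median; whether either level is right in itself, these counts do not say.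

This pair's own difference changes by 0.3 kcal/mol between the two settings, within the rule's 0.7 kcal/mol; the methyl member stays the lower member, at B3LYP-D3(BJ)/def2-SVP and at B3LYP-D3(BJ)/def2-TZVP.

How often such an estimate holds was counted on some computed cases of the class; for further cases it may hold less often.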